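Given the reaction `N#C[CH2:2][N+:3]#[C-:7]>>N#C[CH2:2][C:7]#[N:3]`, where along its path does the saddle point of this step lie, and how does this step stand among its class?

C2-C7 forms and C2-N3 breaks: these are the two bonds that change in this step. As drawn, from left to right, this step is a rearrangement of an isocyanide to a nitrile.

The reactant, `[C-:7]#[N+:3][CH2:2]C#N`, holds three carbons, two nitrogens and two hydrogens. Its centre is the methylene carbon C2, which carries two hydrogens, a cyano group and the isocyano group. That isocyano group consists of N3 and C7: N3 is bonded to C2 and triply bonded to C7, and C7 is the terminal atom, bonded to nothing else. As drawn, N3 bears a formal positive charge and C7 a formal negative charge.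

The product, `N#C[CH2:2][C:7]#[N:3]`, holds the same atoms. Its methylene carbon C2 again carries two hydrogens and the cyano group, and its fourth neighbour is now C7 in place of N3. N3 is the terminal atom there, triply bonded to C7, and neither atom bears a formal charge. So the product has two cyano groups on C2, one of them the original and the other built from C7 and N3.

Read from the labels, the change touches three atoms: C2, N3 and C7. C2-N3 is lost and C2-C7 is a new bond. The two hydrogens and the original cyano group stay on C2 in both structures. The triple bond between N3 and C7 is drawn on both sides, so that pair stays joined, and its attachment to C2 stands at N3 on the left and at C7 on the right. Nothing enters and nothing leaves, so reactant and product are isomers. Both bond changes belong to this one step, and the path from its saddle point runs to the reactant at one end and to the product at the other.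

How far a bond has come means the share that it has made of its change in Wiberg bond order between the path's two ends; energies are electronic, at B3LYP-D3(BJ)/def2-SVP, in the gas phase, counted from the minimum at the reactant end of the path. The step has a barrier of 43.0 kcal/mol and a reaction energy of -21.5 kcal/mol. The saddle point has C2-C7 at 1.80 Å (bond order 0.54) and C2-N3 at 1.83 Å (bond order 0.46). 53%: so far, on the mean, the two forming and breaking bonds have come at the saddle point; over 195 steps of the class, computed alike, the median is 61%, and the middle eight tenths run from 53% to 62%: this step lies at the lower edge of that span. Three classes computed alike, in the order of their median reaction energies, each with that median and with the median of how far the bonds have come at its saddle points: 273 steps of the kind a 1,3-dipolar cycloaddition of a nitrile imine to an alkene: -56.0 kcal/mol, 23%; this step's own class, 195 steps: -19.3 kcal/mol, 61%; 44 steps of the kind a loss of carbon dioxide from a 1,3,4-oxathiazol-2-one to a nitrile sulfide: +8.6 kcal/mol, 62%.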